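`C[Se@:6](=[O:10])[C:4]1(C)CC[CH2:3]1`

The starting structure is `C[Se@@:6](=[O:10])[C:4]1([CH3:9])CCC1`. Its selenium atom, Se6, carries a methyl group, an oxygen, O10, drawn with a double bond, and a carbon, C4. The molecule contains a four-membered ring of carbon atoms. C4 is a member of that ring and also bears a methyl group of its own, whose carbon is C9. Two kinds of hydrogen therefore stand one carbon away from the selenium-bearing centre: those on the methyl carbon C9 and those on the neighbouring ring carbon C3.

Each kind of hydrogen opens one path. The methyl hydrogen path is drawn as `C[Se@@:6](=[O:10])[C:4]1([CH3:9])CCC1>>C[Se:6][OH:10].C1C[C:4](=[CH2:9])C1`. Here H9-O10 forms, H9-C9 breaks, C4-Se6 breaks, Se6-O10 drops to a single bond, and C9-C4 rises to a double bond. The methylene hydrogen path is drawn as `C[Se@:6](=[O:10])[C:4]1(C)CC[CH2:3]1>>C[Se:6][OH:10].C[C:4]1=[CH:3]CC1`. There H3-O10 forms, H3-C3 breaks, C4-Se6 breaks, Se6-O10 drops to a single bond, and C3-C4 rises to a double bond. The starting structures drawn for the two paths are mirror images, but either enantiomer can take either path. The selenium product `C[Se]O` is common to both paths, and in it the selenium keeps its methyl group and its oxygen, which now carries the hydrogen. The hydrocarbon products differ: `C=C1CCC1` has its double bond outside the ring, and `CC1=CCC1` has it inside.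

The forecaster reasoned that the methyl group would rotate freely and would bring one of its hydrogens within reach at no cost. It reasoned that the ring hydrogen could get there only by bending the ring further. The forecaster argued that a double bond inside the ring would tighten the angles at two ring carbons already forced below their preferred values. It reasoned, mistakenly, that a double bond outside the ring would bring some relief instead; in fact such a bond also adds angle strain, by making the ring carbon C4 trigonal. The forecaster thought that the extra substitution of the ring alkene would help less than the ring deformation would hurt. The forecaster expected that the methyl hydrogen path would have the lower barrier.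

Unless the sentence names something else, read every energy as electronic energy at ωB97M-V/def2-TZVP on geometries from B3LYP-D3(BJ)/def2-SVP in the gas phase and every barrier as measured from the reactant at its lowest located minimum. The blind forecast that the methyl hydrogen path would have the lower barrier does not hold: the barrier in electronic energy above the reactant at its lowest located minimum at ωB97M-V/def2-TZVP//B3LYP-D3(BJ)/def2-SVP in the gas phase on the methylene hydrogen path, 29.2 kcal/mol, and that on the methyl hydrogen path, 28.7 kcal/mol, are about the same.

What do the changing bonds look like at the saddle points? One optimised structure has lengths of 1.32 Å for H9-O10 and 1.30 Å for H9-C9 and 2.57 Å for C4-Se6 at the transition state of the methyl hydrogen path. The other has lengths of 1.30 Å for H3-O10 and 1.31 Å for H3-C3 and 2.55 Å for C4-Se6 at the transition state of the methylene hydrogen path. How far apart do the two barriers stand? The barrier in electronic energy above the reactant at its lowest located minimum at ωB97M-V/def2-TZVP//B3LYP-D3(BJ)/def2-SVP in the gas phase of the methyl hydrogen path and that of the methylene hydrogen path lie 0.5 kcal/mol apart, which counts as about the same. The methyl hydrogen path and the methylene hydrogen path lie too close to name a winner.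

The transition states can still be compared atom by atom. By bond order is meant the Wiberg bond order in the IAO basis, by charge the IAO charge, at B3LYP-D3(BJ)/def2-SVP. As to progress in the transfer of the hydrogen, at the transition state of the methyl hydrogen path, H9-C9 and H9-O10 are about equally far along. H3-C3 and H3-O10 are about equally far along at the transition state of the methylene hydrogen path. The transition state is central in both paths. The two paths are about the same in the C4-Se6 distance, the charge on C4, the charge on Se6 and the charge on O10, all at the transition state.

As drawn, what separates the two paths is the carbon that gives up the hydrogen. On the methyl side the calculation places H9 with a charge of 0.23 e at the transition state of the methyl hydrogen path beside C9 with a charge of -0.44 e. On the ring side the corresponding atoms are H3 with a charge of 0.23 e at the transition state of the methylene hydrogen path and C3 with a charge of -0.29 e.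

For the two ends of the reaction, the reaction energy in electronic energy between the separate, relaxed molecules of the two sides at ωB97M-V/def2-TZVP//B3LYP-D3(BJ)/def2-SVP in the gas phase on the methylene hydrogen path, 6.3 kcal/mol, and that on the methyl hydrogen path, 6.5 kcal/mol, are about the same. Finally, the barrier in electronic energy above the reactant at its lowest located minimum at B3LYP-D3(BJ)/def2-SVP in the gas phase on the methylene hydrogen path, 20.8 kcal/mol, and that on the methyl hydrogen path, 21.0 kcal/mol, are about the same.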